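Notes to self, reading the structures: `CC[C:1]#[N+:9][O-:6].COB(OC)[C:7]#[CH:2]>>CC[c:1]1[n:9][o:6][c:7](B(OC)OC)[cH:2]1` On the left, C1 carries the ethyl group and is drawn triple-bonded to N9, which holds the formal plus charge. N9 in turn carries O6, with the formal minus charge. C1, N9 and O6 thus form a chain of three atoms, with C1 and O6 as its two ends. In the other partner, C7 and C2 are the two carbons of the triple bond. C7 carries the boron atom with its two methoxy groups, and C2 carries a hydrogen.

Two bonds form, C1-C2 and O6-C7, so C1 meets the carbon with the hydrogen and O6 meets the carbon with the boron. C1-N9 and C2-C7 are drawn triple on the left and as ring bonds on the right. The drawn product holds a five-membered ring. In it, C2 stands between C1, with the ethyl group, and C7, with the boron group. The ethyl group, the methoxy groups and the boron atom stay where they are drawn.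

As drawn, from left to right, this step is a 1,3-dipolar cycloaddition of a nitrile oxide to an alkyne.

What is open: how high the barrier is, and how the two new bonds come about. For the numbers: what follows is electronic energy at B3LYP-D3(BJ)/def2-SVP in the gas phase, with each barrier counted from the complex of the two partners, wherever nothing else is named. The bond orders are of Wiberg's kind, in the IAO basis and the charges are IAO charges.

Where on the path does the transition state lie? The transition state comes at 21% of the stretch of the path in which the bonds change. Look there at C1-C2 and O6-C7: the point at 21% of the stretch of the path in which the bonds change has an electronic energy at B3LYP-D3(BJ)/def2-SVP in the gas phase of 15.3 kcal/mol above the complex of the two partners, with 2.14 Å for C1-C2 (bond order 0.30), 2.53 Å for O6-C7 (0.15).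

How high is that saddle point? Computed, the climb comes out as a 15.3 kcal/mol barrier at B3LYP-D3(BJ)/def2-SVP in the gas phase, in electronic energy, above the complex of the two partners. Beside it stands an 18.4 kcal/mol barrier at ωB97M-V/def2-TZVP//B3LYP-D3(BJ)/def2-SVP in the gas phase, in electronic energy, above the complex of the two partners.

How far have the bonds come there on average? Judged by how far the bond changes have come at the transition state, 19% on average (under 40% early, over 60% late), the transition state is early; the per cent of the stretch says where it lies on the way, which is another measure.

Do C1-C2 and O6-C7 change together or one after the other? Along the path O6-C7 lags behind C1-C2. In the calculation, C1-C2 is half changed at 37% of the stretch of the path in which the bonds change, and O6-C7 is half changed at 61% of that stretch. Along the path the bonds change in one stage.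

Then C1-C2 and O6-C7 again: the point at 99% of the stretch of the path in which the bonds change has an electronic energy at B3LYP-D3(BJ)/def2-SVP in the gas phase of 55.1 kcal/mol below the complex of the two partners, with 1.45 Å for C1-C2 (bond order 1.19), 1.45 Å for O6-C7 (1.05). At 99% of that stretch the path is not yet at its end: the energy there lies 13.9 kcal/mol above the minimum at the product end of the path. The step has a reaction energy of -69.0 kcal/mol at B3LYP-D3(BJ)/def2-SVP in the gas phase, in electronic energy, between the minima at the two ends of the path.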